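`CC[N+:2](=[CH2:8])[O-:1].COC(OC)[C:3]#[CH:6]`

Notes to self on this step. The ring to keep in mind has five atoms: O1, N2 and C8 belong to one partner, C3 and C6 to the other. One partner is `CC[N+:2](=[CH2:8])[O-:1]`. In it, N2 carries an ethyl group and a formal positive charge, O1 carries a formal negative charge, and C8 is a methylene end joined to N2 by a double bond. The other partner is `COC(OC)[C:3]#[CH:6]`. Its triple bond runs between C6, which holds the terminal hydrogen, and C3, which bears the carbon with the two methoxy groups. The whole step as drawn: `CC[N+:2](=[CH2:8])[O-:1].COC(OC)[C:3]#[CH:6]>>CC[N:2]1[CH2:8][CH:6]=[C:3](C(OC)OC)[O:1]1`. As drawn, from left to right, this step is a 1,3-dipolar cycloaddition of a nitrone to an alkyne.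

Reading the drawing, two bonds form: C8-C6 and O1-C3. So the oxygen ends up on the substituted alkyne carbon C3, and the methylene carbon C8 ends up on the terminal carbon C6. C8-N2 drops to a single bond. C6-C3, drawn triple on the left, is drawn double on the right, and it is the one double bond in the new ring. Walking round that ring gives O1, N2, C8, C6, C3 and back to O1. N2 ends up bonded to the ethyl group, C8 and O1, all drawn single, and the formal charges are gone. C8 keeps both of its hydrogens and C6 keeps its one. The ethyl group and the carbon with the two methoxy groups stay outside the ring.

Now the path, with the ground rules noted once: unless something else is named, an energy here is an electronic energy at B3LYP-D3(BJ)/def2-SVP in the gas phase and a barrier is counted from the complex of the two partners. Also, the charges are IAO charges and the bond orders are of Wiberg's kind, in the IAO basis.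

Look at the atom pairs of the two new bonds, C8-C6 and O1-C3: once 25% of the stretch of the path in which the bonds change lies behind, the electronic energy at B3LYP-D3(BJ)/def2-SVP in the gas phase has come to 10.9 kcal/mol above the complex of the two partners; C8-C6 measures 2.39 Å (bond order 0.17), O1-C3 measures 2.28 Å (0.15).

Where does the transition state lie? 41% of the stretch of the path in which the bonds change lies before the transition state.

Graded by the bond orders, is that transition state early or late? Early or late is judged here by the bond orders: on average the two forming bonds have come 31% of their way at the transition state (early under 40%, late over 60%), which makes it early; the place on the way, in per cent of the stretch, is a second measure.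

How high does it stand? For this saddle point the calculation finds a 13.4 kcal/mol barrier above the complex of the two partners, in electronic energy at B3LYP-D3(BJ)/def2-SVP in the gas phase. Beside it stands a 16.5 kcal/mol barrier above the complex of the two partners, in electronic energy at ωB97M-V/def2-TZVP//B3LYP-D3(BJ)/def2-SVP in the gas phase.

The path has a single stage.

Back to C8-C6 and O1-C3 once more: once 97% of the stretch of the path in which the bonds change lies behind, the electronic energy at B3LYP-D3(BJ)/def2-SVP in the gas phase has come to 32.2 kcal/mol below the complex of the two partners; C8-C6 measures 1.55 Å (bond order 0.98), O1-C3 measures 1.46 Å (0.96).

Note that at 97% of that stretch the path is not yet at its end: the energy there lies 12.7 kcal/mol above the minimum at the product end of the path. For the whole step, the calculation gives a -44.9 kcal/mol reaction energy between the minima at the two ends of the path, in electronic energy at B3LYP-D3(BJ)/def2-SVP in the gas phase.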